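The bonds to be made and broken can be read from the labels of `CC(C)=[C:8]1[O:6][C:9](=O)[C@H:4]1c1ccoc1>>CC(C)=[C:8]=[O:6].O=[C:9]=[CH:4]c1ccoc1`: C4-C8 breaks and C9-O6 breaks, while no bond forms between atoms that start apart. C4-C9 rises to a double bond, and O6-C8 rises to a double bond. The step drawn here, read from left to right, is a [2+2] cycloreversion of a 4-alkylidene beta-lactone to two ketenes.

The reactant, `CC(C)=[C:8]1[O:6][C:9](=O)[C@H:4]1c1ccoc1`, contains a four-membered ring of C4, C8, O6 and C9, closed by four single bonds. C4 is joined to C8 and to C9, and O6 is joined to C8 and to C9. Each reacting atom carries something different. C9 bears a carbonyl oxygen outside the ring, and with O6 this makes up the ester group. C8 bears no hydrogen; it carries an exocyclic double bond to a carbon that holds two methyl groups, so those methyl groups stand one atom away from the ring. O6 carries nothing beyond its two ring bonds. C4 bears one hydrogen and a furan ring, attached through the furan carbon next but one to the furan oxygen, and C4 is the one stereocentre of the reactant.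

Cutting C4-C8 and C9-O6 divides the ring into two pairs of atoms, C8 with O6 and C4 with C9. The first pair becomes the ketene `CC(C)=[C:8]=[O:6]`, in which C8 stands between O6 and the carbon with the two methyl groups, double-bonded to each. The second pair becomes the ketene `O=[C:9]=[CH:4]c1ccoc1`, in which C9 stands between its carbonyl oxygen and C4, again double-bonded to each, while C4 keeps its hydrogen and its furan ring. Neither product has a stereocentre. No hydrogen moves, and no bond of the furan ring stands among those that change. The two bonds that break are of different kinds: C4-C8 joins two carbons, one of them bearing the furan ring and the other the exocyclic double bond, whereas C9-O6 joins the carbonyl carbon to the ring oxygen of the ester group.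

Energies are electronic, at B3LYP-D3(BJ)/def2-SVP in the gas phase, counted from the minimum at the reactant end of the path; how far a bond has come means the share made of its change in Wiberg bond order between the path's two ends. 51.8 kcal/mol is the barrier, +25.8 kcal/mol the reaction energy. The saddle point in numbers: C4-C8 1.61 Å (bond order 0.76) and C9-O6 2.47 Å (bond order 0.14). There the two breaking bonds have come 55% of their way on the mean; in its class, 53 steps computed alike, the median is 57% and eight of ten lie between 54% and 62%: this step lies at the lower edge of that span, within a point of its end. These steps split at their median reaction energy, +24.5 kcal/mol: the less uphill half has its saddle points at a median of 60%, the other half at 56%: in this class the bonds have come further at the saddle points of the less uphill steps; this step is of the more uphill half. Its class beside two others computed alike, in the order of their median reaction energies; each gives that median and the median of how far the bonds have come at the saddle points: a transfer of two hydrogens from a dihydroarene to an alkene, drawn as one step, 33 steps: -39.0 kcal/mol, 40%; a [2,3]-sigmatropic rearrangement of an allylic sulfoxide or selenoxide (the Mislow-Evans type), 96 steps: -10.2 kcal/mol, 45%; this step's class, 53 steps: +24.5 kcal/mol, 57%. In 0 of every 100 steps of this step's class the bond that stands in C4-C8's place is further along at the saddle point than the one in C9-O6's, in 98 the other way round; in 2 the two are level or no call can be made; in this step C9-O6 is the further along. Within 5 points of the median of this step's class: there lie eight of ten or more of its steps, and so much a next step of the class has to allow for. At the more reliable ωB97M-V/def2-TZVP the median reaction energy for the [2,3]-sigmatropic rearrangement of an allylic sulfoxide or selenoxide would be about -1 kcal/mol in place of -10.2 kcal/mol. By experiment, the equilibrium between an allylic sulfoxide and its sulfenate usually lies on the side of the sulfoxide.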